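`c1coc([S@@:1]([S:7][CH3:4])=[O:8])n1`

Which bonds change when this molecule splits in two, and what is each molecule?

Take the ring of five atoms in which the bonds change: S1, S7, C4, H4 and O8, in the reaction `c1coc([S@@:1]([S:7][CH3:4])=[O:8])n1>>[CH2:4]=[S:7].c1coc([S:1][OH:8])n1`. As drawn, from left to right, this step is a syn elimination of a thiosulfinate over five centres, giving a thiocarbonyl compound and a sulfenic acid. On the left stands one molecule, `[CH3:4][S:7][S@@:1](=[O:8])c1ncco1`. Its S1 is a stereocentre and bears the oxazole ring through the ring carbon between oxygen and nitrogen, and O8 is drawn double-bonded to S1. S7 is the second sulfur, joined to S1, and it carries a methyl group: C4 with H4 and two further hydrogens. On the right stand two molecules. The thiocarbonyl compound `[CH2:4]=[S:7]` is the parent thioformaldehyde, made of C4, S7 and the two hydrogens left on C4. The sulfenic acid `[OH:8][S:1]c1ncco1` has the hydroxyl group O8-H4 on S1, and its S1 is no longer a stereocentre. New on the product side is H4-O8. Gone are H4-C4 and S7-S1. C4-S7 rises to a double bond. S1-O8 drops to a single bond.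

Everything here is at B3LYP-D3(BJ)/def2-SVP in the gas phase, the geometries and harmonic frequencies too; a reaction energy here is the product side's energy less the reactant side's, taken between the separate, relaxed molecules of the two sides; throughout this class one molecule becomes two; 298.15 K, every species an ideal gas at 1 atm. This step's reaction energy is 14.5 kcal/mol in electronic energy and 1.0 kcal/mol in free energy: a correction of -13.5 kcal/mol. -11.5 kcal/mol is the entropy term by itself: splitting one molecule into two trades vibration for translation and rotation; the rest of the correction, -2.0 kcal/mol, is zero-point energy and thermal enthalpy. For the 8,144 computed steps of whatever class in which one molecule becomes two, the largest with 24 non-hydrogen atoms, the median correction is -15.1 kcal/mol, four in five from -17.1 kcal/mol to -13.3 kcal/mol; for a similar step of a class not counted here: take 15.1 kcal/mol off its electronic reaction energy; margin 2.0 kcal/mol. The margin is too narrow for some kinds of splitting, though, which take off about 18 kcal/mol. Set apart as this class, 83 counted steps show a median correction of -14.2 kcal/mol, with -15.4 kcal/mol to -13.5 kcal/mol for four in five; this step's own correction lies at the upper end of that range. Knowing the class sharpens the estimate: take 14.2 kcal/mol off the electronic reaction energy of a further step to reach the one in free energy, margin 1.2 kcal/mol (how far that range reaches from its median); the margins told here describe the correction's spread, not the reaction energy's accuracy. For this step the count of molecules alone leads to -0.6 kcal/mol, the calculation to 1.0 kcal/mol: a gap of 1.6 kcal/mol, inside the count's margin of 2.0 kcal/mol. The class's rule yields 14.5 kcal/mol less 14.2 kcal/mol, that is 0.3 kcal/mol, and leaves 0.7 kcal/mol to the computed 1.0 kcal/mol: inside the class's margin of 1.2 kcal/mol; here the class's rule comes nearer.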